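Start with the bonds. In `CC[C:1]#[N+:4][CH2-:9].C=[C:8]=[CH2:7]>>C=[C:8]1[CH2:9][N:4]=[C:1](CC)[CH2:7]1` you have to make C1-C7 and C9-C8, and C7-C8 drops to a single bond while C1-N4 drops from a triple to a double bond. What can you read off the structures? The left-hand partner carries C1, N4 and C9 in a row, with a formal plus charge on N4 and a formal minus charge on C9. The other partner is a chain of three carbons joined by two double bonds, and C8 is the central one. Follow the atoms round: C1 is joined to C7, C7 to C8, C8 to C9, C9 to N4 and N4 to C1, so a five-membered ring closes. An ethyl group stays on C1, and the far end of the chain stays on C8 as a methylene end. The step drawn here, read from left to right, is a 1,3-dipolar cycloaddition of a nitrile ylide to an alkene.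

The saddle point and the minima on both sides were optimised at B3LYP-D3(BJ)/def2-SVP. Every other level you meet here is a single point on those geometries. How far does the barrier differ from level to level? And which way does each shift go? Take the convention along with you: unless something else is named, barriers are counted from the separated molecules and given in electronic energy, in the gas phase, at B3LYP-D3(BJ)/def2-SVP.

Begin by changing the basis set alone: set against B3LYP-D3(BJ)/def2-SVP, B3LYP-D3(BJ)/def2-TZVP//B3LYP-D3(BJ)/def2-SVP raises the barrier, counted from the separated molecules, by 1.5 kcal/mol; both barriers are in electronic energy in the gas phase. Now change functional and basis set in one go: set against B3LYP-D3(BJ)/def2-SVP, M06-2X/6-311+G(d,p)//B3LYP-D3(BJ)/def2-SVP raises the barrier, counted from the separated molecules, by 2.0 kcal/mol; both barriers are in electronic energy in the gas phase. The third level shares its basis set with the first of these and brings in another functional: set against B3LYP-D3(BJ)/def2-SVP, ωB97M-V/def2-TZVP//B3LYP-D3(BJ)/def2-SVP raises the barrier, counted from the separated molecules, by 2.7 kcal/mol; both barriers are in electronic energy in the gas phase.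

What are the barriers themselves, level by level? On the geometries optimised at B3LYP-D3(BJ)/def2-SVP, the saddle point's and those of the minima on both sides, the barrier in electronic energy above the separated molecules in the gas phase comes to 6.3 kcal/mol at B3LYP-D3(BJ)/def2-SVP, 7.8 kcal/mol at B3LYP-D3(BJ)/def2-TZVP, 8.3 kcal/mol at M06-2X/6-311+G(d,p) and 9.0 kcal/mol at ωB97M-V/def2-TZVP.

Now the reaction energies, in the same order of levels. How do the two sides of the step stand against each other? The calculation starts you off with a -82.6 kcal/mol reaction energy between the separate, relaxed molecules of the two sides, in electronic energy at B3LYP-D3(BJ)/def2-SVP in the gas phase. Then comes a -77.5 kcal/mol reaction energy between the separate, relaxed molecules of the two sides, in electronic energy at B3LYP-D3(BJ)/def2-TZVP//B3LYP-D3(BJ)/def2-SVP in the gas phase. Next in the row stands a -86.0 kcal/mol reaction energy between the separate, relaxed molecules of the two sides, in electronic energy at M06-2X/6-311+G(d,p)//B3LYP-D3(BJ)/def2-SVP in the gas phase. The row closes with a -88.3 kcal/mol reaction energy between the separate, relaxed molecules of the two sides, in electronic energy at ωB97M-V/def2-TZVP//B3LYP-D3(BJ)/def2-SVP in the gas phase.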